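The starting material `C[c:6]1[nH][c:8](N)[c:4](N)[n:2]1` is a five-membered ring with two nitrogens and three carbons. C6 carries a methyl group and lies between the ring nitrogen that bears a hydrogen and N2. C8 and C4 are neighbours in the ring, and each carries an amino group. C8 is bonded to the nitrogen with the hydrogen, C4 to N2.

In the product `C[C:6]12N[C:8]1(N)[C:4](N)=[N:2]2` the same atoms are wired differently. A new bond, C8-C6, forms across the ring, so C6, C8 and the nitrogen with the hydrogen now make a small ring of three atoms, while C6, C8, C4 and N2 make a ring of four. As drawn, C4 and N2 are joined by a double bond in the product, and C6 and C8 have four single bonds each. No atom leaves and no hydrogen moves. At the saddle point the reacting atoms C6 and C8 form a ring of three atoms with the bridging nitrogen.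

For somebody who wants to use a number from such a calculation, two questions are open. How high is the climb to this saddle point? And how much does the answer move when the same structures are handed to another method?

A word on conventions before the energies: unless something else is named, an energy here is an electronic energy at B3LYP-D3(BJ)/def2-SVP in the gas phase, and a barrier is counted from the minimum at the reactant end of the path. The geometries come from that level, and there the calculation gives a barrier of 87.5 kcal/mol in electronic energy above the minimum at the reactant end of the path at B3LYP-D3(BJ)/def2-SVP in the gas phase.

Now the other levels, one functional after another. The calculation gives a barrier of 87.2 kcal/mol in electronic energy above the minimum at the reactant end of the path at B3LYP/def2-SVP//B3LYP-D3(BJ)/def2-SVP in the gas phase. Next it gives a barrier of 85.1 kcal/mol in electronic energy above the minimum at the reactant end of the path at M06-2X/def2-TZVP//B3LYP-D3(BJ)/def2-SVP in the gas phase. The third one gives a barrier of 83.0 kcal/mol in electronic energy above the minimum at the reactant end of the path at ωB97M-V/def2-TZVP//B3LYP-D3(BJ)/def2-SVP in the gas phase.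

What does the bicyclic product cost against the starting ring? At the geometry's own level the calculation finds a reaction energy of 69.1 kcal/mol in electronic energy between the minima at the two ends of the path at B3LYP-D3(BJ)/def2-SVP in the gas phase. In the same order as above, it then finds a reaction energy of 69.1 kcal/mol in electronic energy between the minima at the two ends of the path at B3LYP/def2-SVP//B3LYP-D3(BJ)/def2-SVP in the gas phase. After that comes a reaction energy of 64.1 kcal/mol in electronic energy between the minima at the two ends of the path at M06-2X/def2-TZVP//B3LYP-D3(BJ)/def2-SVP in the gas phase. The list closes with a reaction energy of 62.6 kcal/mol in electronic energy between the minima at the two ends of the path at ωB97M-V/def2-TZVP//B3LYP-D3(BJ)/def2-SVP in the gas phase.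

That leaves the shifts of the barrier against the level of the geometries. According to the calculation, going from B3LYP-D3(BJ)/def2-SVP to B3LYP/def2-SVP//B3LYP-D3(BJ)/def2-SVP, in electronic energy in the gas phase, moves the barrier, counted from the minimum at the reactant end of the path, by 0.3 kcal/mol, which counts as about the same. For the next functional, going from B3LYP-D3(BJ)/def2-SVP to M06-2X/def2-TZVP//B3LYP-D3(BJ)/def2-SVP, in electronic energy in the gas phase, lowers the barrier, counted from the minimum at the reactant end of the path, by 2.4 kcal/mol. For the third, going from B3LYP-D3(BJ)/def2-SVP to ωB97M-V/def2-TZVP//B3LYP-D3(BJ)/def2-SVP, in electronic energy in the gas phase, lowers the barrier, counted from the minimum at the reactant end of the path, by 4.5 kcal/mol.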